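A: People talk about "the barrier" of a step as if it were one number, so which number do I quote for this ring?

B: Look at the step as drawn: `Cc1ccc([C:7]2=[C:9](C)[CH2:8]C[CH2:1]2)cc1>>Cc1ccc([C:7]2=[CH:1]C[CH:8]=[C:9]2C)cc1.[H][H]`. The five-membered ring carries a para-methylphenyl group on C7 and a methyl group on C9, and these two carbons share the ring's double bond. C1 stands next to C7 and C8 stands next to C9. Each of these two carbons holds one of the departing hydrogens, H1 on C1 and H8 on C8, and the remaining ring atom, a methylene, stands between them.

The step drawn here, read from left to right, is a loss of dihydrogen from a five-membered ring (a 1,4-elimination across the ring).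

In the drawing, H1-C1 breaks, C8-H8 breaks and H1-H8 forms. C1-C7 rises to a double bond, C9-C8 rises to a double bond, and C7-C9 drops to a single bond.

Three questions are open now. How high is the saddle point of this step? How does that height change when the same structures are treated at other levels of theory? And where does the step lead?

One convention has to come in before any energy. Throughout, unless something else is named, barriers are counted from the minimum at the reactant end of the path and given in electronic energy, in the gas phase, at ωB97M-V/def2-TZVP//B3LYP-D3(BJ)/def2-SVP. On that count the step has a 64.5 kcal/mol barrier above the minimum at the reactant end of the path, in electronic energy at ωB97M-V/def2-TZVP//B3LYP-D3(BJ)/def2-SVP in the gas phase.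

Now keep the structures as they are and change the method alone. The barrier in electronic energy above the minimum at the reactant end of the path in the gas phase, always with the saddle point and the minima on both sides as optimised at B3LYP-D3(BJ)/def2-SVP, comes to 60.9 kcal/mol at B3LYP-D3(BJ)/def2-SVP, 67.6 kcal/mol at M06-2X/6-31G(d), 61.0 kcal/mol at PBE0-D3(BJ)/def2-TZVP and 64.5 kcal/mol at ωB97M-V/def2-TZVP.

Each value can be set against the level that supplied the geometries. With B3LYP-D3(BJ)/def2-SVP as the reference, M06-2X/6-31G(d)//B3LYP-D3(BJ)/def2-SVP gives a barrier, counted from the minimum at the reactant end of the path, that is 6.7 kcal/mol higher, in electronic energy in the gas phase. In the other comparison, with B3LYP-D3(BJ)/def2-SVP as the reference, PBE0-D3(BJ)/def2-TZVP//B3LYP-D3(BJ)/def2-SVP moves the barrier, counted from the minimum at the reactant end of the path, by no more than 0.1 kcal/mol, in electronic energy in the gas phase: the two values count as about the same.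

That leaves the far end of the path, where `CC1=CCC=C1c1ccc(C)cc1` and `[H][H]` stand.

The step ends with a reaction energy that comes to 31.8 kcal/mol between the minima at the two ends of the path, in electronic energy at ωB97M-V/def2-TZVP//B3LYP-D3(BJ)/def2-SVP in the gas phase. The geometry's own level has a reaction energy that comes to 32.0 kcal/mol between the minima at the two ends of the path, in electronic energy at B3LYP-D3(BJ)/def2-SVP in the gas phase.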